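`COC(=O)C[c:1]1[n:11][n:3][cH:8][n:7][n:2]1.C[C:5]#[CH:9]>>COC(=O)C[C@@:1]12[N:11]=[N:3][C@@H:8]([N:7]=[N:2]1)[C:5](C)=[CH:9]2`

`Br[c:1]1[n:11][n:3][cH:8][n:7][n:2]1.C[C:5]#[CH:9]>>C[C:5]1=[CH:9][C@:1]2(Br)[N:11]=[N:3][C@H:8]1[N:7]=[N:2]2`

Read from left to right, both reactions drawn here are of one class: each is a Diels-Alder reaction of an azine with an alkyne.

The (methoxycarbonyl)methyl member and the bromo member share the same partner, propyne, and the same core, a tetrazine: a six-membered ring of two carbons, C1 and C8, and four nitrogens, N2, N7, N3 and N11. Around the ring the atoms run C1, N2, N7, C8, N3, N11. C8 carries a hydrogen in both members. In propyne, C5 carries the methyl group, C9 carries a hydrogen, and the two carbons are joined by the triple bond. In both reactions two bonds form: C1-C9 and C8-C5. As drawn, no bond breaks. The ring bonds C1-N2, C1-N11, N7-C8 and N3-C8 drop to single bonds, N2-N7 and N11-N3 rise to double bonds, and C9-C5 drops to a double bond. The one group that is changed sits on C1, an atom that gains a bond. In the (methoxycarbonyl)methyl member, C1 carries a methylene bearing a methyl ester; in the bromo member, C1 carries a bromine atom. Each product is a cage: C1 and C8 are bridgehead carbons, linked by three two-atom bridges, N2-N7, N11-N3 and C9-C5, each drawn double. The changed group remains on C1, and the methyl group remains on C5, the bridge carbon bonded to C8.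

The zero of both barriers is the separated molecules; electronic energy and the gas phase apply to every barrier here; each structure is the one optimised at B3LYP-D3(BJ)/def2-SVP, whatever the level of its energy; a gap is called only where it is larger than 1.0 kcal/mol.

The (methoxycarbonyl)methyl member comes to a barrier of 20.2 kcal/mol at B3LYP/def2-SVP, the bromo member to one of 21.5 kcal/mol; the gap is 1.3 kcal/mol, and the lower barrier is the (methoxycarbonyl)methyl member's.

For the (methoxycarbonyl)methyl member the barrier at B3LYP-D3(BJ)/def2-SVP is 11.5 kcal/mol, for the bromo member it is 13.5 kcal/mol, a gap of 2.0 kcal/mol with the (methoxycarbonyl)methyl member as the lower.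

From B3LYP/def2-SVP to B3LYP-D3(BJ)/def2-SVP the (methoxycarbonyl)methyl member's barrier moves by -8.7 kcal/mol and the bromo member's by -8.0 kcal/mol; the gap between the two, counted as the bromo member's barrier less the (methoxycarbonyl)methyl member's, changes from +1.3 kcal/mol to +2.0 kcal/mol, by 0.7 kcal/mol.

Over 50 counted pairs, made of 50 reactions of this class, a gap moves by 0.9 kcal/mol in the median where a barrier moves by 8.0 kcal/mol (sizes alone), and by 1.2 kcal/mol or less in eight pairs of ten; the order that is called at B3LYP/def2-SVP, in 28 pairs, stands at B3LYP-D3(BJ)/def2-SVP in 15, is turned round in none and is too close to call in 13; this pair is one of those counted.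

If a further pair of this class is in question, the gap at B3LYP/def2-SVP carries over to B3LYP-D3(BJ)/def2-SVP as it is, within 1.2 kcal/mol in eight cases of ten; against a gap's 0.9 kcal/mol, a barrier's own median move is 8.0 kcal/mol: twice as much or more; the 1.2 kcal/mol comes from the spread of the gaps' moves and says nothing of the error of either level.

This pair's own move of the gap, 0.7 kcal/mol, lies within the 1.2 kcal/mol that covers eight cases of ten; the (methoxycarbonyl)methyl member has the lower barrier at B3LYP/def2-SVP and at B3LYP-D3(BJ)/def2-SVP alike: the order holds.

How often such an estimate holds was counted on some computed cases of the class; for further cases it may hold less often.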